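`[H]/N=[C:9](/C[C:6](CO)=[CH2:1])[CH:2]=O`

What stands on the reacting atoms as drawn? C9 carries the imine nitrogen and is bonded to the formyl carbon C2. A methylene links C9 to C6, which bears a hydroxymethyl group and the double bond to the terminal methylene carbon C1. The reaction to test is `[H]/N=[C:9](/C[C:6](CO)=[CH2:1])[CH:2]=O>>[H]/N=[C:9]1/C[C:6]1(CO)[CH2:1][CH:2]=O`.

Read the two sides against each other. C9-C2 breaks. C2-C1 forms, which puts the formyl group on C1. C9-C6 forms and closes a three-membered ring of C9, the methylene and C6. C6-C1 drops to a single bond. The imine stays on C9, and the hydroxymethyl group stays on C6.

What could be claimed from the drawings alone? The forecaster expected one saddle point and a path in two stages. C9-C2 should lengthen first, and only then should C9-C6 and C2-C1 tighten. The forecaster reasoned that the imine nitrogen could take up charge once C9-C2 stretched. The forecaster reasoned that the barrier would come from cutting a carbon-carbon single bond with no weakening of its own. The forecaster expected a late transition state that would have the ring partly formed.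

None of this is taken on trust here. What follows is electronic energy at B3LYP-D3(BJ)/def2-SVP in the gas phase wherever nothing else is named, with each barrier counted from the minimum at the reactant end of the path. The bond orders are of Wiberg's kind, in the IAO basis and the charges are IAO charges.

How far is C9 from C6, how far is C2 from C1, and how much of C9-C2 remains at a point on the climb? At 23% of the stretch of the path in which the bonds change the electronic energy at B3LYP-D3(BJ)/def2-SVP in the gas phase is 38.3 kcal/mol above the minimum at the reactant end of the path, with C9-C6 at 2.08 Å (bond order 0.07), C2-C1 at 2.10 Å (0.21), C9-C2 at 1.52 Å (0.92).

Does C2-C1 keep pace with the other two bonds? Along the path C9-C6 lags behind C2-C1, and along the path C9-C2 lags behind C2-C1.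

At what point does each bond reach its midpoint? C2-C1 reaches half of its change at 42% of the stretch of the path in which the bonds change, C9-C6 reaches half of its change at 64% of that stretch, and C9-C2 reaches half of its change at 67% of that stretch. The blind forecast that C9-C2 would change before C2-C1 does not hold. Turning to the two bonds at C9, the blind forecast that C9-C2 would change before C9-C6 along the path stays open: the calculation does not settle it. The forecast that the path would run in two stages does not hold: along the path the bonds change in one stage.

Where on the stretch does the saddle point sit? The transition state lies at 59% of the stretch of the path in which the bonds change. On its position, the blind forecast that the transition state would be late does not hold: judged by how far the bond changes have come at the transition state, 52% on average (under 40% early, over 60% late), the transition state is central; the per cent of the stretch says where it lies on the way, which is another measure.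

How high is that saddle point? The calculation gives a barrier in electronic energy above the minimum at the reactant end of the path at ωB97M-V/def2-TZVP//B3LYP-D3(BJ)/def2-SVP in the gas phase that comes to 74.3 kcal/mol. The path itself shows a barrier in electronic energy above the minimum at the reactant end of the path at B3LYP-D3(BJ)/def2-SVP in the gas phase that comes to 74.2 kcal/mol. The blind forecast of 45.0 kcal/mol for the barrier in electronic energy above the minimum at the reactant end of the path at B3LYP-D3(BJ)/def2-SVP in the gas phase came out 29.2 kcal/mol too low.

What remains of C9-C2 past the saddle point, and where do C9-C6 and C2-C1 stand by then? At 98% of the stretch of the path in which the bonds change the electronic energy at B3LYP-D3(BJ)/def2-SVP in the gas phase is 41.1 kcal/mol above the minimum at the reactant end of the path, with C9-C6 at 1.54 Å (bond order 0.87), C2-C1 at 1.51 Å (0.98), C9-C2 at 2.27 Å (0.07). At 98% of that stretch the path is not yet at its end: the energy there lies 18.3 kcal/mol above the minimum at the product end of the path. The step has a 22.8 kcal/mol reaction energy in electronic energy between the minima at the two ends of the path at B3LYP-D3(BJ)/def2-SVP in the gas phase.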